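The exam question: for the step `CC/[CH:6]=[N+:5](/C)[O-:3].CO[CH:1]=[CH2:7]>>CC[C@@H:6]1[N:5](C)[O:3][CH2:7][C@H:1]1OC`, how high is the barrier at each of several levels of theory, and how far does each value lie from the value at the level of the geometry?

Two bonds have to be made, C6-C1 and O3-C7. As drawn, none is broken outright; C6-N5 and C1-C7 each drops to a single bond. On the left, C6 carries an ethyl group, N5 carries a methyl group and a formal positive charge, and O3 carries a formal negative charge. In the partner, C1 bears the methoxy group and C7 is the methylene end. As drawn, from left to right, this step is a 1,3-dipolar cycloaddition of a nitrone to an alkene.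

The saddle point and the minima on both sides were optimised at B3LYP-D3(BJ)/def2-SVP in the gas phase. Every other level is a single point on those structures. At the saddle point, the endo one, the reacting atoms form a ring of five atoms. How high is the barrier at the level of the geometry? What do the other levels give for this same saddle point? And what becomes of the reaction energy?

Unless something else is named, an energy here is an electronic energy at B3LYP-D3(BJ)/def2-SVP in the gas phase and a barrier is counted from the separated molecules. In the calculation, the step has a barrier that comes to 14.5 kcal/mol in electronic energy above the separated molecules at B3LYP-D3(BJ)/def2-SVP in the gas phase. The first single point brings a barrier that comes to 22.4 kcal/mol in electronic energy above the separated molecules at B3LYP/def2-SVP//B3LYP-D3(BJ)/def2-SVP in the gas phase. The next one yields a barrier that comes to 13.5 kcal/mol in electronic energy above the separated molecules at PBE0-D3(BJ)/def2-SVP//B3LYP-D3(BJ)/def2-SVP in the gas phase. The remaining two levels share their method and differ in basis set: the first of them gives a barrier that comes to 20.1 kcal/mol in electronic energy above the separated molecules at ωB97X-D/6-311+G(d,p)//B3LYP-D3(BJ)/def2-SVP in the gas phase. The second gives a barrier that comes to 22.0 kcal/mol in electronic energy above the separated molecules at ωB97X-D/def2-TZVP//B3LYP-D3(BJ)/def2-SVP in the gas phase.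

Now the other end of the step. The product `CC[C@H:6]1[C@H:1](OC)[CH2:7][O:3][N:5]1C` has a ring of five atoms, running C6, N5, O3, C7, C1 and back to C6. Its formation carries a -24.3 kcal/mol reaction energy in electronic energy between the separate, relaxed molecules of the two sides at B3LYP-D3(BJ)/def2-SVP in the gas phase. In the same order of levels, the single points bring a -17.5 kcal/mol reaction energy in electronic energy between the separate, relaxed molecules of the two sides at B3LYP/def2-SVP//B3LYP-D3(BJ)/def2-SVP in the gas phase. Next stands a -31.0 kcal/mol reaction energy in electronic energy between the separate, relaxed molecules of the two sides at PBE0-D3(BJ)/def2-SVP//B3LYP-D3(BJ)/def2-SVP in the gas phase. The pair that differs in basis set gives a -25.8 kcal/mol reaction energy in electronic energy between the separate, relaxed molecules of the two sides at ωB97X-D/6-311+G(d,p)//B3LYP-D3(BJ)/def2-SVP in the gas phase. Its second member gives a -24.2 kcal/mol reaction energy in electronic energy between the separate, relaxed molecules of the two sides at ωB97X-D/def2-TZVP//B3LYP-D3(BJ)/def2-SVP in the gas phase.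

What remains is the size of the shifts in the barrier. For the dispersion term, at B3LYP-D3(BJ)/def2-SVP, in electronic energy, the D3(BJ) dispersion term lowers the barrier, counted from the separated molecules, by 7.9 kcal/mol. Turning to the first of the pair, going from B3LYP-D3(BJ)/def2-SVP to ωB97X-D/6-311+G(d,p)//B3LYP-D3(BJ)/def2-SVP, in electronic energy in the gas phase, raises the barrier, counted from the separated molecules, by 5.6 kcal/mol. For the second of the pair, going from B3LYP-D3(BJ)/def2-SVP to ωB97X-D/def2-TZVP//B3LYP-D3(BJ)/def2-SVP, in electronic energy in the gas phase, raises the barrier, counted from the separated molecules, by 7.5 kcal/mol.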